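Take the reaction `O=[S@@:6]1[CH2:3][C:9](Cl)=[CH:8][CH2:4][O:7]1>>O=[S:6]=[O:7].Cl[C:9](=[CH2:3])[CH:8]=[CH2:4]` and ask which bonds have to be made and broken: C3-S6 and C4-O7 are the two that break, and every other change is a change of order in a bond already there. The step drawn here, read from left to right, is a retro-hetero-Diels-Alder loss of sulfur dioxide from a sultine to a diene.

What does the reactant hold, then? You have a six-membered ring, and reading round from sulfur you meet S6, C3, C9, C8, C4 and O7. S6 carries a second oxygen outside the ring, drawn with a double bond, and the stereo mark of the drawing sits on this sulfur. S6 is bonded to C3 on one side and to the ring oxygen O7 on the other. And what sits on the carbons? C3 and C4 are methylene carbons with two hydrogens each. C9 carries the chlorine, C8 carries one hydrogen, and these two atoms share the one carbon-carbon double bond of the ring.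

Where do the two breaking bonds lie? C3-S6 stands at the sulfur end of the sulfur-oxygen link, and C4-O7 stands at its oxygen end. Once both are broken, the ring is open and two molecules part. In the diene, C3-C9 rises to a double bond and C8-C4 rises to a double bond, while C9-C8 drops to a single bond. C3 and C4 are now methylene ends, and C9 still bears the chlorine. In sulfur dioxide, O7-S6 rises to a double bond, and S6 now bears two double-bonded oxygens and no stereo mark. At the saddle point the reacting atoms form a ring of six atoms, and the shape is endo.

Electronic energies in the gas phase, barriers from the reactant at its lowest located minimum; both levels on geometries from B3LYP-D3(BJ)/def2-SVP. -0.8 kcal/mol: by so much this step's barrier moves from M06-2X/def2-TZVP, 25.9 kcal/mol, to ωB97M-V/def2-TZVP, 25.1 kcal/mol. Over 82 steps of the class, computed alike, that change has a median of -0.1 kcal/mol; its middle eight tenths run from -0.9 kcal/mol to +0.4 kcal/mol: this step lies inside that span. The class's median move, -0.1 kcal/mol, is small: what counts on a next step of this class computed alike is the allowance: the barrier at M06-2X/def2-TZVP with the median added came within 0.8 kcal/mol of the barrier at ωB97M-V/def2-TZVP in eight of ten or more of these steps. For this step the sum is 25.8 kcal/mol and the barrier at ωB97M-V/def2-TZVP 25.1 kcal/mol: 0.7 kcal/mol apart, within the allowance; with nothing added the two barriers lie 0.8 kcal/mol apart; this step is one of the 82 steps counted.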